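You are looking at a ketone with a diazo group on one flank and, on the other, a methylene carbon bearing a methyl carbonate. Write the step out: `COC(=O)O[CH2:7][C:8](=O)[CH:9]=[N+:1]=[N-:3]>>COC(=O)O[CH2:7][CH:9]=[C:8]=O.[N:1]#[N:3]`. The step drawn here, read from left to right, is a Wolff rearrangement.

What stands on the left? One molecule, the diazo ketone `COC(=O)O[CH2:7][C:8](=O)[CH:9]=[N+:1]=[N-:3]`. Which atoms react? C7 is the methylene carbon, with two hydrogens and the carbonate oxygen on it. C8 is the carbonyl carbon, bonded to C7 and C9. C9 carries one hydrogen and the diazo nitrogen N1, and N1 is bonded to the terminal nitrogen N3, with a positive formal charge on N1 and a negative one on N3.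

What stands on the right? Two molecules: the ketene `COC(=O)O[CH2:7][CH:9]=[C:8]=O` and dinitrogen, `[N:1]#[N:3]`. Which bond is new? C7-C9 forms, and C7 passes from C8 to C9. Which bonds are gone? C7-C8 breaks, and C9-N1 breaks. C8-C9, drawn single on the left, rises to a double bond, and C8 ends with double bonds to C9 and to its oxygen. N1-N3, drawn double on the left, is drawn triple in dinitrogen, where neither nitrogen has a formal charge.

By reaction energy is meant the difference between the separate, relaxed molecules of the two sides; the geometries come from B3LYP-D3(BJ)/def2-SVP and stay the same at both levels; the comparison is of electronic energies in the gas phase. At M06-2X/def2-TZVP this step's reaction energy is -34.7 kcal/mol; at ωB97M-V/def2-TZVP it is -36.3 kcal/mol: the reaction energy shifts by -1.6 kcal/mol. In this class, with 110 steps counted, the shift has a median of -1.4 kcal/mol, eight of ten from -1.6 kcal/mol to -1.2 kcal/mol; this step, one of those counted, lies at the lower end of that span. With a further step of this class in hand, the reaction energy at ωB97M-V/def2-TZVP is estimated as the one at M06-2X/def2-TZVP less 1.4 kcal/mol, with a margin of 0.2 kcal/mol, as far as that span reaches from the median; what the margin covers is the shift's spread among the counted steps, not the error of either level. This step by the rule: -34.7 kcal/mol less 1.4 kcal/mol comes to -36.1 kcal/mol, where ωB97M-V/def2-TZVP gives -36.3 kcal/mol; the two values lie 0.2 kcal/mol apart, inside the margin.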